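Bonds to make and break in `C[S:5]C(F)(F)F.O=[N+]([O-])c1cccc([C:9](=[O:2])[O:3][OH:4])c1>>C[S@@:5](C(F)(F)F)=[O:4].O=[N+]([O-])c1cccc([C:9]([OH:2])=[O:3])c1`: S5-O4 forms, H4-O2 forms, O4-H4 breaks, O4-O3 breaks. As drawn, from left to right, this step is an oxidation of a sulfide or thiophene at sulfur by a peracid.

The sulfide is `C[S:5]C(F)(F)F`. S5 is a divalent sulfur with two carbon neighbours, a methyl group on one side and a trifluoromethyl group on the other. It carries no oxygen and no hydrogen, and its two sulfur-carbon bonds stay as drawn through the step.

The peracid is `[O:2]=[C:9]([O:3][OH:4])c1cccc([N+](=O)[O-])c1`: a benzene ring carrying two groups, the nitro group and the peracid group, with one ring carbon between the two carbons that bear them. The peracid group is a chain. The ring carbon holds C9, C9 has a double bond to O2 and a single bond to O3, O3 is joined to O4, and O4 ends the chain with H4. The nitro group has a nitrogen with a formal plus charge and one oxygen with a formal minus charge; neither this group nor the ring has a bond on the list of changes.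

O4 stands in three of the four bonds named at the top: it starts with O3 and H4 as neighbours and ends on S5 alone. Two drawn orders change as well: O3-C9 rises to a double bond and C9-O2 drops to a single bond.

New in the sulfoxide `C[S@:5](=[O:4])C(F)(F)F`: S5 bears O4 by a double bond, and one configuration is marked at S5. New in the carboxylic acid `[O:3]=[C:9]([OH:2])c1cccc([N+](=O)[O-])c1`: O2 bears the former H4, and O3 is now the carbonyl oxygen on C9.

Barriers from the separated molecules, in electronic energy, in the gas phase, on geometries optimised at B3LYP-D3(BJ)/def2-SVP. At B3LYP-D3(BJ)/def2-SVP this step's barrier is 9.9 kcal/mol, at B3LYP-D3(BJ)/def2-TZVP 9.7 kcal/mol: a move by -0.2 kcal/mol. Over 68 steps of the class, computed alike, that change has a median of +0.6 kcal/mol; its middle eight tenths run from -0.5 kcal/mol to +2.1 kcal/mol: this step lies inside that span. What to allow for on a next step of this class computed alike: 1.5 kcal/mol around the barrier at B3LYP-D3(BJ)/def2-SVP with the class's median added, as in eight of ten or more of these steps. For this step too the sum came within the allowance: 10.5 kcal/mol, 0.8 kcal/mol from its barrier at B3LYP-D3(BJ)/def2-TZVP; without the median added the miss is 0.2 kcal/mol; this step is itself among the 68 steps counted.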